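`O=[C:8]1[CH:3]=[C:4](c2ccccn2)[CH2:6]1`

We begin with C8-C6, the bond that has to break in `O=[C:8]1[CH:3]=[C:4](c2ccccn2)[CH2:6]1>>O=[C:8]=[CH:3][C:4](c1ccccn1)=[CH2:6]`. Nothing joins two atoms that stand unbonded on the left, so the drawing asks us to make no new link; what it asks for beyond that break is a shift of the double bonds. C8-C3 rises to a double bond. C4-C6 rises to a double bond as well. C3-C4 drops to a single bond. As drawn, from left to right, this step is an electrocyclic ring opening of a cyclobutenone to a vinylketene.

Let us read the left side slowly. The ring has four members: C8, C3, C4 and C6, in that order around the ring. C8 carries the carbonyl oxygen, C3 carries one hydrogen, and C6 carries two. C4 carries a pyridine ring, joined through the carbon next to the ring nitrogen. On the right the four-membered ring is gone. C8 now sits in an open chain between the oxygen and C3, with a double bond to each. C4 keeps the pyridine ring and holds C6 as a methylene end. The pyridine ring carries no label, and we leave it alone from here on.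

Those are the structures; the energies need terms. The level here is B3LYP-D3(BJ)/def2-SVP in the gas phase and the kind of energy electronic energy, save where another is named; a barrier is measured from the minimum at the reactant end of the path. For the bonds, by bond order is meant the Wiberg bond order in the IAO basis.

We look at C8-C6 on the climb, and once 25% of the stretch of the path in which the bonds change lies behind, the electronic energy at B3LYP-D3(BJ)/def2-SVP in the gas phase has come to 17.5 kcal/mol above the minimum at the reactant end of the path; C8-C6 measures 1.86 Å (bond order 0.74). How far along has C8-C6 made half of its change? C8-C6 has made half of its change by 50% of the stretch of the path in which the bonds change. Where does the transition state lie? 53% of that stretch lies before the transition state. How far has the bond change come at that saddle point? Judged by how far the bond change has come at the transition state, 55% (under 40% early, over 60% late), the transition state is central; the per cent of the stretch says where it lies on the way, which is another measure. And how high is it? The calculation finds a 25.8 kcal/mol barrier at B3LYP-D3(BJ)/def2-SVP in the gas phase, in electronic energy, above the minimum at the reactant end of the path. Beside it stands a 28.6 kcal/mol barrier at ωB97M-V/def2-TZVP//B3LYP-D3(BJ)/def2-SVP in the gas phase, in electronic energy, above the minimum at the reactant end of the path. The path has a single stage.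

We come back to C8-C6, and once 100% of the stretch of the path in which the bonds change lies behind, the electronic energy at B3LYP-D3(BJ)/def2-SVP in the gas phase has come to 10.4 kcal/mol above the minimum at the reactant end of the path; C8-C6 measures 2.47 Å (bond order 0.10). From the point at 100% of that stretch the energy has 10.4 kcal/mol yet to fall to the minimum at the product end of the path. The calculation gives a reaction energy of 0.0 kcal/mol at B3LYP-D3(BJ)/def2-SVP in the gas phase, in electronic energy, between the minima at the two ends of the path.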